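Start at the reactant end of the path, where every bond still stands as drawn, and take nothing on trust that the drawing does not show: `Clc1cccc([N:5]=[N+:7]=[N-:1])c1.C[C:4]1=[C:8](C)C(=O)OC1=O>>C[C@:4]12C(=O)OC(=O)[C@@:8]1(C)[N:1]=[N:7][N:5]2c1cccc(Cl)c1`. As drawn, from left to right, this step is a 1,3-dipolar cycloaddition of an azide to an alkene.

Read the labels one at a time. In `[N-:1]=[N+:7]=[N:5]c1cccc(Cl)c1` the azide chain is N5, N7, N1: N5 is bonded to the benzene ring that carries the chlorine, N7 stands in the middle of the chain, and N1 sits at its end. In `C[C:4]1=[C:8](C)C(=O)OC1=O` C4 and C8 are joined by a double bond, each of them bears one methyl group, and each is bonded to a carbonyl carbon; the two carbonyl carbons are linked through one ring oxygen, which makes a ring of five atoms.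

Now the right-hand side. In `C[C@:8]12[N:1]=[N:7][N:5](c3cccc(Cl)c3)[C@@:4]1(C)C(=O)OC2=O` N5 is bonded to C4 and N1 is bonded to C8, and the atoms C4, C8, N1, N7 and N5 make up a new ring of five atoms, which shares C4-C8 with the ring that holds the ring oxygen. Two bonds form, N5-C4 and N1-C8. C4-C8 drops to a single bond, and N5-N7 drops to a single bond. The aryl group stays on N5 and the methyl groups stay on C4 and C8.

Two conventions come in here. Energies are given in electronic energy at B3LYP-D3(BJ)/def2-SVP in the gas phase and a barrier is counted from the complex of the two partners, unless something else is named. Likewise, by bond order is meant the Wiberg bond order in the IAO basis, by charge the IAO charge.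

Where does the transition state lie, and what do N5-C4 and N1-C8 look like there? The point at 49% of the stretch of the path in which the bonds change has an electronic energy at B3LYP-D3(BJ)/def2-SVP in the gas phase of 26.4 kcal/mol above the complex of the two partners, with 2.09 Å for N5-C4 (bond order 0.36), 2.04 Å for N1-C8 (0.41). How far have the two forming bonds come at that point? At the transition state the two forming bonds stand, on average, at 41% of their change in bond order; under 40% counts as early and over 60% as late, so it is central; the per cent of the stretch measures something else, the place on the way. And how high is the barrier? The climb comes out as a 26.4 kcal/mol barrier above the complex of the two partners, in electronic energy at B3LYP-D3(BJ)/def2-SVP in the gas phase. Beside it stands a 29.1 kcal/mol barrier above the complex of the two partners, in electronic energy at ωB97M-V/def2-TZVP//B3LYP-D3(BJ)/def2-SVP in the gas phase. The path runs in one stage.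

What do N5-C4 and N1-C8 look like at a point past the transition state? The point at 96% of the stretch of the path in which the bonds change has an electronic energy at B3LYP-D3(BJ)/def2-SVP in the gas phase of 4.7 kcal/mol above the complex of the two partners, with 1.61 Å for N5-C4 (bond order 0.84), 1.56 Å for N1-C8 (0.90). At 96% of that stretch the path is not yet at its end: the energy there lies 7.0 kcal/mol above the minimum at the product end of the path. The calculation gives a reaction energy of -2.3 kcal/mol between the minima at the two ends of the path, in electronic energy at B3LYP-D3(BJ)/def2-SVP in the gas phase.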